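Student: How high is the barrier when these two molecules close a ring, and what does the transition state look like?

Tutor: Let us begin where a forecaster began who saw only the structures. The forecaster pictured a cycloaddition in which both new bonds are made in one kinetic step. Before going on, some names: partner A is `[CH:8]#[N+:3][NH-:2]`, which bears N2, N3 and C8, and partner B is `[CH2:6]=[C:5](C)C(C)C`, which bears C5 and C6. As drawn, C8-C6 forms and N2-C5 forms, so the product `CC(C)[C@@:5]1(C)[CH2:6][CH:8]=[N:3][NH:2]1` holds a ring of five atoms. In that ring C5 carries a methyl group and an isopropyl group, while C6 is a plain methylene end.

The forecaster reasoned that the two alkyl groups on C5 push electron density onto C6. It reasoned further that C8 should be the more electrophilic end of partner A. The carbon-carbon contact was therefore expected to be the shorter of the two at the saddle point. The nitrogen end would have to approach a carbon flanked by two alkyl groups, and the forecaster thought that the bond made there should be the weaker and more polar one, so that this contact should stay longer.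

On the barrier the forecaster argued that partner A should be a reactive species, since it has no aryl group to spread out its charge. It thought that the alkyl groups of partner B would help the main orbital interaction. Against this the forecaster judged that the alkyl groups on C5 would resist the approach, and that some complexation energy would have to be paid back. A low barrier was expected from this balance. Finally, the forecaster reasoned that making two sigma bonds from two pi bonds should release much energy, so that the saddle point should come early.

Now to what the calculation finds, starting with geometry. The optimised saddle point has a C8-C6 distance of 2.25 Å at the transition state. For this contact, the forecast of 2.20 Å for C8-C6 was 0.05 Å too short, which counts as a hit. The other contact comes out as an N2-C5 distance of 2.55 Å. The forecast of 2.60 Å for N2-C5 was 0.05 Å too long, which counts as a hit.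

To ask how far the bonds have come we need a convention: by bond order is meant the Wiberg bond order in the IAO basis, by charge the IAO charge, at B3LYP-D3(BJ)/def2-SVP. In these terms, C8-C6 has made 27% of its change in bond order at the transition state, and N2-C5 has made 18% of its change in bond order. Across both, the two forming bonds have made 23% of their change in bond order on average. As to where the saddle point lies on the path, the blind forecast that the transition state would be early holds: the saddle point is early.

That leaves your question about the height. A word on conventions: the level is ωB97M-V/def2-TZVP//B3LYP-D3(BJ)/def2-SVP in the gas phase and the energies are given in electronic energy, unless something else is named; a barrier is counted from the complex of the two partners. The computed climb is a barrier of 12.3 kcal/mol in electronic energy above the complex of the two partners at ωB97M-V/def2-TZVP//B3LYP-D3(BJ)/def2-SVP in the gas phase. Set against this number, the blind forecast of 11.0 kcal/mol for the barrier in electronic energy above the complex of the two partners at ωB97M-V/def2-TZVP//B3LYP-D3(BJ)/def2-SVP in the gas phase was 1.3 kcal/mol too low, which counts as a hit.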